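`[H]/[N:1]=[C:8]1/[CH:7]2[C:2]1(N)[CH:3]2C`

Let us put the bonds on the board. C2-C8 breaks and C7-C3 breaks; these two are what the step has to undo, and no new sigma bond is drawn in exchange. We write the whole thing as `[H]/[N:1]=[C:8]1/[CH:7]2[C:2]1(N)[CH:3]2C>>C/[CH:3]=[C:2](/N)[CH:7]=[C:8]=[NH:1]`.

In the reactant `[H]/[N:1]=[C:8]1/[CH:7]2[C:2]1(N)[CH:3]2C` we see two three-membered rings that share the C2-C7 bond: one runs through C8, which carries the imine nitrogen N1, the other through C3, which carries the methyl group. C2 bears the amino group. In the product `C/[CH:3]=[C:2](/N)[CH:7]=[C:8]=[NH:1]` both rings are gone and we are left with an open chain. C2-C3 rises to a double bond, and C7-C8 rises to a double bond as well, so that C8 ends up doubly bonded on both sides, to C7 and to N1. At the saddle point the reacting atoms form a ring of four atoms.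

Now we need energies, and for that a convention: the level is B3LYP-D3(BJ)/def2-SVP in the gas phase and the energies are given in electronic energy, unless something else is named; a barrier is counted from the minimum at the reactant end of the path. The saddle point and the minima on both sides of it come from that optimisation, and every other level is a single point on those structures.

What is open, then? How much does the barrier move when we take the dispersion term away? How much does it move when we go over to the other level that we have?

We begin with the dispersion term: the calculation gives that at B3LYP-D3(BJ)/def2-SVP, in electronic energy, the D3(BJ) dispersion term moves the barrier, counted from the minimum at the reactant end of the path, by 1.0 kcal/mol, which counts as about the same. Then we turn to the change of level, where the calculation gives that in electronic energy in the gas phase, the change from B3LYP-D3(BJ)/def2-SVP to ωB97M-V/def2-TZVP//B3LYP-D3(BJ)/def2-SVP raises the barrier, counted from the minimum at the reactant end of the path, by 3.9 kcal/mol.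

With the shifts on the board we write the barriers themselves under them, in the same order, as the calculation gives them: with the saddle point and the minima on both sides kept as optimised at B3LYP-D3(BJ)/def2-SVP, the barrier in electronic energy above the minimum at the reactant end of the path in the gas phase comes to 38.9 kcal/mol at B3LYP-D3(BJ)/def2-SVP, 39.9 kcal/mol at B3LYP/def2-SVP and 42.9 kcal/mol at ωB97M-V/def2-TZVP.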